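`COCc1ccccc1-[n:8]1[n:2][n:5][c:9](C)[n:7]1`

Two groups sit on the ring in this reaction, a substituted phenyl group on N8 and a methyl group on C9: `COCc1ccccc1-[n:8]1[n:2][n:5][c:9](C)[n:7]1>>COCc1ccccc1[N-:8][N+:7]#[C:9]C.[N:2]#[N:5]`. As drawn, from left to right, this step is a loss of dinitrogen from a 2,5-disubstituted tetrazole to a nitrile imine. What exactly is the reactant? You have `COCc1ccccc1-[n:8]1[n:2][n:5][c:9](C)[n:7]1`, a ring of five atoms, four nitrogens and one carbon. Walk round it from N8 and you meet N2, N5, C9 and N7, and N7 is bonded back to N8. N8, the atom with the aryl group, has N2 and N7 as its ring neighbours. C9, the atom with the methyl group, has N5 and N7 as its ring neighbours. N7 carries no substituent, and neither do N2 and N5. The phenyl ring bears a second group, a methoxymethyl group, on the carbon next to the one bonded to N8. That group is bonded to no atom of the tetrazole ring, and it stands unchanged in the product.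

Which bonds change? Two bonds break, C9-N5 and N8-N2. That takes N2 and N5 out of the ring as a pair, and they leave as `[N:2]#[N:5]`, with N2-N5 drawn as a triple bond. And what stays behind? Three ring atoms stay linked as an open chain, N8, N7 and C9, in `COCc1ccccc1[N-:8][N+:7]#[C:9]C`. The new feature there is C9-N7, drawn as a triple bond, with the methyl group on C9. N7 now bears a formal positive charge, and N8 bears a formal negative charge beside its aryl group.

On geometries from B3LYP-D3(BJ)/def2-SVP throughout: electronic energies in the gas phase, with barriers from the reactant at its lowest located minimum. 43.8 kcal/mol at M06-2X/def2-TZVP, 45.3 kcal/mol at ωB97M-V/def2-TZVP: this step's barrier moves by +1.5 kcal/mol between the two. The class's own record, 171 steps computed alike: a median move of +1.3 kcal/mol, eight of ten from +0.7 kcal/mol to +1.8 kcal/mol: this step lies inside that span. For a next step of this class computed alike: add the class's median to the barrier at M06-2X/def2-TZVP and allow for 0.6 kcal/mol: in eight of ten or more of these steps the sum lay that near the barrier at ωB97M-V/def2-TZVP. For this step too the sum came within the allowance: 45.1 kcal/mol, 0.2 kcal/mol from its barrier at ωB97M-V/def2-TZVP; taken as it is, the barrier at M06-2X/def2-TZVP misses that at ωB97M-V/def2-TZVP by 1.5 kcal/mol; this step is one of the 171 steps counted.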